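Question: for the rearrangement `[H]/N=[CH:3]/[O:5][NH:7]C>>[H]/N=[CH:3]/[N@@H+:7](C)[O-:5]`, say where along the path the two bonds change, where the transition state lies and how high the barrier is.

Start with the reactant as drawn, `[H]/N=[CH:3]/[O:5][NH:7]C`. C3 is an imine carbon: it carries one hydrogen, a double bond to a nitrogen that bears a hydrogen, and a single bond to O5. O5 is bonded in turn to N7, and N7 carries a methyl group and one hydrogen. In the product `[H]/N=[CH:3]/[N@@H+:7](C)[O-:5]` the same carbon sits on N7, which now has four substituents and a formal positive charge, while O5 keeps only its bond to N7 and bears a formal negative charge. N7-C3 forms. C3-O5 breaks. The bond between O5 and N7 is drawn on both sides of the arrow.

What would one expect from these structures alone? The forecaster pictured the lone pair on N7 attacking the imine carbon, which it thought able to take up electron density. It reasoned that this attack starts the change, so that N7-C3 should change before C3-O5. The forecaster judged the carbon-oxygen bond to be strong and expected it to give way only once the new bond is there. The forecaster thought the charge-separated product poorly stabilised without a surrounding medium, so it expected a late transition state. The forecaster argued that the small cyclic arrangement of C3, O5 and N7, the cost of the carbon-oxygen bond and the separation of charge should all push the barrier up. It reasoned that the cyclic arrangement ties the two bond changes to each other, so the path should run in one stage.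

Now the path itself, taken from the reactant end. Two conventions come first: what follows is electronic energy at B3LYP-D3(BJ)/def2-SVP in the gas phase wherever nothing else is named, with each barrier counted from the minimum at the reactant end of the path, and bond orders are Wiberg bond orders in the IAO basis and charges are IAO charges.

Look at the distance from N7 to C3 and at the carbon-oxygen bond near the start of the stretch: 1% into the stretch of the path in which the bonds change, the electronic energy at B3LYP-D3(BJ)/def2-SVP in the gas phase stands at 9.0 kcal/mol above the minimum at the reactant end of the path; N7-C3 is 2.18 Å long (bond order 0.03), C3-O5 is 1.37 Å long (0.97).

The next place to look is the middle of the stretch, with the same two bonds in view: 51% into that stretch the energy stands at 37.0 kcal/mol; N7-C3 is 1.69 Å long (bond order 0.41), C3-O5 is 1.49 Å long (0.78).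

Where is the top of the path? In the calculation, the transition state lies at 67% of the stretch of the path in which the bonds change. As to its position, the blind forecast that the transition state would be late holds: judged by how far the bond changes have come, the transition state is late.

How high is it? The top of the path corresponds to a 43.8 kcal/mol barrier in electronic energy above the minimum at the reactant end of the path at B3LYP-D3(BJ)/def2-SVP in the gas phase. A single-point energy on the same geometries yields a 42.5 kcal/mol barrier in electronic energy above the minimum at the reactant end of the path at ωB97M-V/def2-TZVP//B3LYP-D3(BJ)/def2-SVP in the gas phase. Set against the number, the blind forecast of 40.0 kcal/mol for the barrier in electronic energy above the minimum at the reactant end of the path at B3LYP-D3(BJ)/def2-SVP in the gas phase was 3.8 kcal/mol too low.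

Now the shape of the path. The blind forecast that the path would run in one stage holds: along the path the bonds change in one stage.

That leaves the sequence of the two bonds. For the new bond, N7-C3 reaches half of its change at 53% of the stretch of the path in which the bonds change; for the old one, C3-O5 reaches half of its change at 65% of that stretch. The blind forecast that N7-C3 would change before C3-O5 along the path has the numbers leaning in its favour: they put N7-C3 ahead, though not by enough on every measure for a firm call.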